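What can be read off the drawing before any number is asked for? The reactant `CCC(=O)[C:2]1=[CH:1][C@@H:6]2CC[C@H:8]1[C:9]2=[O:5]` is a bicyclic ketone. A single carbon, C9, carries the oxygen O5 and spans the two bridgehead carbons C6 and C8. A second bridge is the alkene of C1 and C2, and a third consists of two methylene groups. A propanoyl group sits on C2, which is the neighbour of C8; C1, the neighbour of C6, bears only hydrogen. In the products `CCC(=O)[C:2]1=[CH:8]CC[CH:6]=[CH:1]1` and `[C-:9]#[O+:5]` the one-carbon bridge has gone. C6-C9 breaks and C8-C9 breaks. C6-C1 rises to a double bond, C2-C8 rises to a double bond, C9-O5 rises to a triple bond, and C1-C2 drops to a single bond. What remains is a six-membered ring with two neighbouring double bonds, one of them next to the propanoyl carbonyl.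

What would one expect from this alone? The forecaster reasoned that the alkene bridge would let the carbonyl bridge leave in one smooth motion, with a single maximum and nothing to rest in on the way. It reasoned that a very stable small molecule is expelled and a conjugated diene is created, so the climb should be lowered though still there. The forecaster thought that the propanoyl group makes the two bridgeheads unlike. If C6-C9 stretched first, the emerging three-carbon system would end on C2, where the acyl carbonyl could conjugate with it. If C8-C9 went first, the acyl group would sit at the middle position, which the forecaster judged to help less. C6-C9 was therefore expected to change before C8-C9. The forecaster judged that the saddle point would be central.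

Before any energy can be trusted, its convention has to be known: the level is B3LYP-D3(BJ)/def2-SVP in the gas phase and the energies are given in electronic energy, unless something else is named; a barrier is counted from the minimum at the reactant end of the path. The meaning of a bond order has to be known too: the bond orders are of Wiberg's kind, in the IAO basis.

Where do the two bonds to C9 stand on the way up? In the calculation, at 25% of the stretch of the path in which the bonds change the electronic energy at B3LYP-D3(BJ)/def2-SVP in the gas phase is 21.8 kcal/mol above the minimum at the reactant end of the path, with C6-C9 at 2.01 Å (bond order 0.59), C8-C9 at 1.66 Å (0.83). How high is the top of the path? The computed path has a 32.8 kcal/mol barrier in electronic energy above the minimum at the reactant end of the path at B3LYP-D3(BJ)/def2-SVP in the gas phase. A single-point energy on the same geometries gives a 36.3 kcal/mol barrier in electronic energy above the minimum at the reactant end of the path at ωB97M-V/def2-TZVP//B3LYP-D3(BJ)/def2-SVP in the gas phase. The blind forecast of 27.0 kcal/mol for the barrier in electronic energy above the minimum at the reactant end of the path at B3LYP-D3(BJ)/def2-SVP in the gas phase came out 5.8 kcal/mol too low.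

Where on the path does that top stand? The transition state lies at 53% of the stretch of the path in which the bonds change. On its position, the blind forecast that the transition state would be central holds: judged by how far the bond changes have come, the transition state is central.

What is left of the links to C9 near the product end? There, at 97% of the stretch of the path in which the bonds change the electronic energy at B3LYP-D3(BJ)/def2-SVP in the gas phase is 18.8 kcal/mol above the minimum at the reactant end of the path, with C6-C9 at 2.71 Å (bond order 0.04), C8-C9 at 2.55 Å (0.07).

Is there any pause between these points? As for the shape of the path, the blind forecast that the path would run in one stage holds: along the path the bonds change in one stage.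

The remaining question is the sequence of the two breaking bonds. C6-C9 is half changed at 39% of the stretch of the path in which the bonds change, and C8-C9 is half changed at 53% of that stretch. The blind forecast that C6-C9 would change before C8-C9 along the path has the numbers leaning in its favour: they put C6-C9 ahead, though not by enough on every measure for a firm call.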